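`[cH:11]1[cH:5][n:9][n:4][cH:7][n:8]1.COC(=O)[CH:2]=[CH2:1]>>COC(=O)[C@@H:2]1[C@H:7]2[N:4]=[N:9][C@H:5]([CH:11]=[N:8]2)[CH2:1]1`

`[cH:11]1[cH:5][n:9][n:4][cH:7][n:8]1.CC(C)(C)[CH:2]=[CH2:1]>>CC(C)(C)[C@H:2]1[C@@H:7]2[N:4]=[N:9][C@@H:5]([CH:11]=[N:8]2)[CH2:1]1`

The pair shown is made of two reactions of a single class: each time, from left to right as drawn, a Diels-Alder reaction of an azine with an alkene or allene.

The methoxycarbonyl member and the tert-butyl member start from the same ring and end in the same bicyclic skeleton. On the left-hand side of each stand two molecules: a six-membered ring running C5, N9, N4, C7, N8, C11, and an alkene with a methylene end, C1, double-bonded to C2. On the right-hand side stands one molecule, a bicycle with C5 and C7 as bridgeheads, linked by three bridges of two atoms each: C1-C2, N9-N4 and C11-N8. Two bonds are new on the right: C5-C1 and C7-C2. Every atom of the left-hand side is still there on the right. C1-C2 drops to a single bond. In the old ring, N9-N4 and C11-N8 each rise to a double bond, while C5-N9, N4-C7, C11-C5 and C7-N8 drop to single bonds. The one group that is changed sits on C2: a methoxycarbonyl group in the methoxycarbonyl member, a tert-butyl group in the tert-butyl member. On the left-hand side it stands directly on an alkene carbon whose bonds change. On the right-hand side it stands on that same atom, now in a bridge, next to the bridgehead C7 and to C1.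

Lower means further towards the negative; at 1.0 kcal/mol or less apart, two reaction energies are too close to call; structures are not part of the comparison: reactants and products are those optimised at B3LYP-D3(BJ)/def2-SVP for both levels; the four reaction energies are electronic energies, computed for the gas phase; right-hand side less left-hand side, taken between the separate, relaxed molecules of the two sides: that is either member's reaction energy.

Taken at B3LYP/def2-SVP, the reaction energy is -7.6 kcal/mol in the methoxycarbonyl member's case and -5.5 kcal/mol in the tert-butyl member's, so that the methoxycarbonyl member lies 2.1 kcal/mol lower.

At B3LYP-D3(BJ)/def2-SVP the reaction energy of the methoxycarbonyl member is -15.9 kcal/mol and that of the tert-butyl member -15.5 kcal/mol, 0.4 kcal/mol from each other: no lower member is named.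

Run the tert-butyl member's reaction forwards and the methoxycarbonyl member's backwards, on paper: the energy of that exchange is the tert-butyl member's reaction energy less the methoxycarbonyl member's.

Putting B3LYP-D3(BJ)/def2-SVP in place of B3LYP/def2-SVP shifts the methoxycarbonyl member's reaction energy by -8.3 kcal/mol and the tert-butyl member's by -10.0 kcal/mol: the difference goes from +2.1 kcal/mol to +0.4 kcal/mol, a change of 1.7 kcal/mol.

From 277 reactions of this class 319 pairs were formed and counted: a pair's difference changes by a median of 1.0 kcal/mol, against 10.3 kcal/mol for a reaction energy alone, both as sizes; in eight pairs out of ten the change is 2.0 kcal/mol or less; 261 pairs can be ranked at B3LYP/def2-SVP, and at B3LYP-D3(BJ)/def2-SVP the ranking is unchanged in 209, reversed in 1 and lost, as too close, in 51; the pairs counted for the class include this pair.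

Given a further pair from this class, the difference at B3LYP-D3(BJ)/def2-SVP can be put equal to the one at B3LYP/def2-SVP, a rule that is off by 2.0 kcal/mol or less eight times out of ten; in 209 of the 261 ranked pairs the lower member stays the same; a difference changes by 1.0 kcal/mol in the median, a reaction energy on its own shifts by 10.3 kcal/mol: at least twice as much; the counts compare one setting with the other and give no verdict on either level.

For this pair the rule is off by 1.7 kcal/mol, a miss within the 2.0 kcal/mol that covers eight pairs in ten; at B3LYP/def2-SVP the lower reaction energy belongs to the methoxycarbonyl member; at B3LYP-D3(BJ)/def2-SVP the call is too close.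

How often such an estimate holds was counted on some computed cases of the class; for further cases it may hold less often.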